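Step to pin down: `c1ccc(-[c:1]2[cH:5][cH:7]o[cH:2]2)cc1.c1coc([CH:6]=[O:8])n1>>c1ccc([C:1]2=[CH:5][C@@H:7]3O[C@H:2]2[C@H:6](c2ncco2)[O:8]3)cc1`. On the left, a furan ring carries a phenyl group on C1. C2 is the ring carbon next to C1 and is bonded to the ring oxygen. C7 is the other carbon on that oxygen, with C5 between it and C1. The partner is an aldehyde: C6 is double-bonded to O8, and C6 sits on the oxazole ring, on the carbon between that ring's oxygen and nitrogen. Reading across to the product, C2-C6 and C7-O8 are the two new bonds, C1-C5 rises to a double bond, and C2-C1, C5-C7 and C6-O8 each drop to a single bond. The furan oxygen ends up as a bridge between C2 and C7.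

The step drawn here, read from left to right, is a hetero-Diels-Alder reaction of a diene with a heterodienophile.

The saddle point is endo, and its reacting atoms form a ring of six atoms. How high is the barrier of this step? From where is it counted, and what becomes of it at other levels on the same structures?

Energies are given in electronic energy at ωB97M-V/def2-TZVP//B3LYP-D3(BJ)/def2-SVP in the gas phase and a barrier is counted from the separated molecules, unless something else is named. The calculation finds a barrier that comes to 17.5 kcal/mol in electronic energy above the separated molecules at ωB97M-V/def2-TZVP//B3LYP-D3(BJ)/def2-SVP in the gas phase. From the other starting point, the complex that the two molecules form, the same saddle point has a barrier that comes to 25.0 kcal/mol in electronic energy above the complex of the two partners at ωB97M-V/def2-TZVP//B3LYP-D3(BJ)/def2-SVP in the gas phase.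

How far apart do the two zeros lie on the structures' own level? Counted from the complex of the two partners the barrier in electronic energy at B3LYP-D3(BJ)/def2-SVP in the gas phase is 9.9 kcal/mol higher than counted from the separated molecules. One caution: in a basis of this size each partner borrows the other's basis functions once the two are close, which lowers the complex and the transition state by a few kcal/mol against the separated molecules (basis-set superposition).

Now the level of theory, with the structures kept as they are. Side by side, keeping the structures of the saddle point and of the minima on both sides as B3LYP-D3(BJ)/def2-SVP gave them, the barrier in electronic energy above the separated molecules in the gas phase is 17.0 kcal/mol at B3LYP-D3(BJ)/def2-SVP, 17.2 kcal/mol at M06-2X/6-311+G(d,p), 13.0 kcal/mol at PBE0-D3(BJ)/def2-SVP, 20.8 kcal/mol at ωB97X-D/def2-TZVP and 17.5 kcal/mol at ωB97M-V/def2-TZVP.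

Now the shifts, one at a time, against the level that made the geometries. In turn, in electronic energy in the gas phase, the change from B3LYP-D3(BJ)/def2-SVP to M06-2X/6-311+G(d,p)//B3LYP-D3(BJ)/def2-SVP moves the barrier, counted from the separated molecules, by 0.2 kcal/mol: the two values count as about the same. Next, in electronic energy in the gas phase, the change from B3LYP-D3(BJ)/def2-SVP to PBE0-D3(BJ)/def2-SVP//B3LYP-D3(BJ)/def2-SVP lowers the barrier, counted from the separated molecules, by 4.0 kcal/mol. Then, in electronic energy in the gas phase, the change from B3LYP-D3(BJ)/def2-SVP to ωB97X-D/def2-TZVP//B3LYP-D3(BJ)/def2-SVP raises the barrier, counted from the separated molecules, by 3.8 kcal/mol.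

Where does the step lead? The path ends at the bridged product `C1=C(c2ccccc2)[C@H]2O[C@@H]1O[C@H]2c1ncco1`. The step has a reaction energy of 12.5 kcal/mol in electronic energy between the minima at the two ends of the path at B3LYP-D3(BJ)/def2-SVP in the gas phase. It also has a reaction energy of 5.0 kcal/mol in electronic energy between the minima at the two ends of the path at ωB97M-V/def2-TZVP//B3LYP-D3(BJ)/def2-SVP in the gas phase.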